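`NC(=O)/[CH:2]=[CH:1]/[CH:6]=[CH:8]/COC[CH:7]=[CH2:4]`

A: The amide group sits on C2, at one end of the chain of four carbons C2, C1, C6 and C8. C8 carries a methylene group, and from it an oxygen and a second methylene group lead to C7, which forms a terminal vinyl group with C4. The step as drawn: `NC(=O)/[CH:2]=[CH:1]/[CH:6]=[CH:8]/COC[CH:7]=[CH2:4]>>NC(=O)[C@H:2]1[CH2:4][C@@H:7]2COC[C@H:8]2[CH:6]=[CH:1]1`

B: What do we call it?

A: The name comes from the drawing alone. The step drawn here, read from left to right, is an intramolecular Diels-Alder reaction.

B: Which bonds change?

A: C8-C7 forms and C2-C4 forms. C6-C1 rises to a double bond. C8-C6 drops to a single bond, C1-C2 drops to a single bond, and C7-C4 drops to a single bond.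

B: And the rings of the product?

A: The product as drawn has a six-membered ring of C2, C4, C7, C8, C6 and C1, and a five-membered ring that holds the oxygen. The two rings share C8-C7.

B: Where were the structures optimised?

A: The saddle point and the minima on both sides were optimised at B3LYP-D3(BJ)/def2-SVP in the gas phase. Every other level is a single point on those structures. The saddle point is trans, and s-cis at the carbonyl group on C2.

B: Then two things are open. How high is the barrier at the level of the optimisation, and how far does the number differ from one level to another?

A: Start at home: what follows is electronic energy at B3LYP-D3(BJ)/def2-SVP in the gas phase, with each barrier counted from the reactant at its lowest located minimum, wherever nothing else is named. The step carries a barrier that comes to 22.3 kcal/mol in electronic energy above the reactant at its lowest located minimum at B3LYP-D3(BJ)/def2-SVP in the gas phase. Beside it stands a reaction energy that comes to -29.6 kcal/mol in electronic energy between the reactant and the product, each at its lowest located minimum at B3LYP-D3(BJ)/def2-SVP in the gas phase.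

B: And B3LYP/def2-SVP, which has no dispersion term?

A: The step carries a barrier that comes to 29.5 kcal/mol in electronic energy above the reactant at its lowest located minimum at B3LYP/def2-SVP//B3LYP-D3(BJ)/def2-SVP in the gas phase. Beside it stands a reaction energy that comes to -22.8 kcal/mol in electronic energy between the reactant and the product, each at its lowest located minimum at B3LYP/def2-SVP//B3LYP-D3(BJ)/def2-SVP in the gas phase. At B3LYP-D3(BJ)/def2-SVP, in electronic energy, the D3(BJ) dispersion term lowers the barrier, counted from the reactant at its lowest located minimum, by 7.2 kcal/mol.

B: What about M06-2X/6-311+G(d,p)?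

A: Single points on the same structures yield a barrier that comes to 25.2 kcal/mol in electronic energy above the reactant at its lowest located minimum at M06-2X/6-311+G(d,p)//B3LYP-D3(BJ)/def2-SVP in the gas phase. They also yield a reaction energy that comes to -32.2 kcal/mol in electronic energy between the reactant and the product, each at its lowest located minimum at M06-2X/6-311+G(d,p)//B3LYP-D3(BJ)/def2-SVP in the gas phase. With B3LYP-D3(BJ)/def2-SVP as the reference, M06-2X/6-311+G(d,p)//B3LYP-D3(BJ)/def2-SVP gives a barrier, counted from the reactant at its lowest located minimum, that is 2.9 kcal/mol higher, in electronic energy in the gas phase.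

B: Now PBE0-D3(BJ)/def2-TZVP.

A: For this step the calculation arrives at a barrier that comes to 21.2 kcal/mol in electronic energy above the reactant at its lowest located minimum at PBE0-D3(BJ)/def2-TZVP//B3LYP-D3(BJ)/def2-SVP in the gas phase. With it comes a reaction energy that comes to -35.9 kcal/mol in electronic energy between the reactant and the product, each at its lowest located minimum at PBE0-D3(BJ)/def2-TZVP//B3LYP-D3(BJ)/def2-SVP in the gas phase. With B3LYP-D3(BJ)/def2-SVP as the reference, PBE0-D3(BJ)/def2-TZVP//B3LYP-D3(BJ)/def2-SVP gives a barrier, counted from the reactant at its lowest located minimum, that is 1.1 kcal/mol lower, in electronic energy in the gas phase.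

B: That leaves ωB97X-D/def2-SVP and then ωB97X-D/def2-TZVP.

A: The step has a barrier that comes to 25.4 kcal/mol in electronic energy above the reactant at its lowest located minimum at ωB97X-D/def2-SVP//B3LYP-D3(BJ)/def2-SVP in the gas phase, and with it comes a reaction energy that comes to -38.7 kcal/mol in electronic energy between the reactant and the product, each at its lowest located minimum at ωB97X-D/def2-SVP//B3LYP-D3(BJ)/def2-SVP in the gas phase. With B3LYP-D3(BJ)/def2-SVP as the reference, ωB97X-D/def2-SVP//B3LYP-D3(BJ)/def2-SVP gives a barrier, counted from the reactant at its lowest located minimum, that is 3.1 kcal/mol higher, in electronic energy in the gas phase. Turning to the other basis set, the step has a barrier that comes to 27.7 kcal/mol in electronic energy above the reactant at its lowest located minimum at ωB97X-D/def2-TZVP//B3LYP-D3(BJ)/def2-SVP in the gas phase. With it comes a reaction energy that comes to -33.0 kcal/mol in electronic energy between the reactant and the product, each at its lowest located minimum at ωB97X-D/def2-TZVP//B3LYP-D3(BJ)/def2-SVP in the gas phase. With B3LYP-D3(BJ)/def2-SVP as the reference, ωB97X-D/def2-TZVP//B3LYP-D3(BJ)/def2-SVP gives a barrier, counted from the reactant at its lowest located minimum, that is 5.4 kcal/mol higher, in electronic energy in the gas phase.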